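Student: How close can somebody come to the saddle point of this hydrogen shift by looking at nothing except the drawn structures?

Tutor: Let us begin with what the forecaster could see. It had the drawn reactant `[H]/[N:4]=[CH:3]/C[CH:1](N)[OH:7]` and the drawn product `N[C:1](C[CH2:3][NH2:4])=[O:7]`. It had the list of bonds that change, the level of theory, the medium and the questions to be answered. It saw no energy, no distance and no bond order from any calculation.

The drawings themselves say a good deal. In the reactant, C1 carries H1, a hydroxyl group made of O7 and H7, and an amino group. A methylene group joins C1 to C3, and C3 is doubly bonded to N4. In the product, the former H1 sits on C3 and the former H7 sits on N4. So C3-H1 forms and N4-H7 forms, while C1-H1 breaks and O7-H7 breaks. C1-O7 rises to a double bond, and C3-N4 drops to a single bond. The six reacting atoms C1, H1, C3, N4, H7 and O7 form a ring at the transition state.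

Now the reasoning from those drawings. The forecaster reasoned that H1 would go to C3 as a hydride while H7 would go to N4 as a proton. It expected the new carbonyl on C1 and its amide neighbour to make the step strongly exothermic. It reasoned that a hydrogen shared between two carbons should still cost a good deal, and from that it guessed its barrier. The forecaster argued that so exothermic a step should have an early transition state. On those grounds it expected C1-H1 to be stretched only moderately from its normal length. It also expected N4-H7 to be still longer than a finished bond of its kind.

Next comes the calculation, and the geometry is the place to look before any energy. At the saddle point the calculation gives lengths of 1.80 Å for C3-H1 and 1.05 Å for N4-H7 and 1.34 Å for C1-H1 and 1.77 Å for O7-H7 at the transition state. Distances are one measure, and bond orders are another. A word on what these mean: the charges are IAO charges and the bond orders are of Wiberg's kind, in the IAO basis, at B3LYP-D3(BJ)/def2-SVP on the data set's geometries. For the proton the calculation gives an N4-H7 bond order of 0.77 at the transition state and an O7-H7 bond order of 0.12. For the other hydrogen it gives a C1-H1 bond order of 0.57 and a C3-H1 bond order of 0.25. Expressed as shares of each bond's change: N4-H7 has made 84% of its change in bond order, and O7-H7 has made 87% of its change in bond order. For the two bonds to carbon: C1-H1 has made 38% of its change in bond order, and C3-H1 has made 27% of its change in bond order. Over the whole ring, on average the four forming and breaking bonds stand at 59% of their change in bond order. The calculation also gives a charge of -0.06 e on H1 and a charge of 0.29 e on H7.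

Then the energies, and a convention is needed for them: unless something else is named, an energy here is an electronic energy at B3LYP-D3/TZVP in the gas phase, and a barrier is counted from the reactant as the data set optimised it on its own. The energies are the RGD1 data set's own, at B3LYP-D3/TZVP; the set assigned the saddle point to this reaction with a trained classifier and reports no path followed from it at a DFT level; bond orders and charges are ours, at B3LYP-D3(BJ)/def2-SVP on the data set's geometries. For the forward direction the calculation gives a 49.0 kcal/mol barrier in electronic energy at B3LYP-D3/TZVP in the gas phase (above the reactant as the data set optimised it on its own). Between the two sides it gives a reaction energy of -24.2 kcal/mol in electronic energy at B3LYP-D3/TZVP in the gas phase (between the molecules of the two sides, each as the data set optimised it on its own). For the way back it gives a reverse barrier of 73.3 kcal/mol in electronic energy at B3LYP-D3/TZVP in the gas phase (above the product as the data set optimised it on its own).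

Student: And guess by guess, what became of the forecast?

Tutor: Take the items one at a time. On the height of the barrier, the blind forecast of 30.0 kcal/mol for the barrier in electronic energy at B3LYP-D3/TZVP in the gas phase (above the reactant as the data set optimised it on its own) came out 19.0 kcal/mol too low. On the bond that breaks at C1, the blind forecast of 1.32 Å for C1-H1 at the transition state came out 0.02 Å too short, which counts as a hit. On the bond that forms at N4, the forecast of 1.30 Å for N4-H7 came out 0.25 Å too long. On the place of the saddle point between the two sides, the blind forecast that the transition state would be early does not hold: the transition state is central.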